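A blind forecast of this step had the structures to work from, the list of bonds that change, the level, the medium and the question put to it. It had no number from the calculation, and so no length, no bond order and no energy. The reaction as drawn is `[N-:1]=[N+:4]=[O:6].CC(=O)N(C)[CH:8]=[CH2:7]>>CC(=O)N(C)[C@H:8]1[O:6][N:4]=[N:1][CH2:7]1`. The step drawn here, read from left to right, is a 1,3-dipolar cycloaddition of nitrous oxide to an alkene. Partner A is `[N-:1]=[N+:4]=[O:6]`, which bears N1, N4 and O6, and partner B is `[CH2:7]=[CH:8]N(C)C(C)=O`, which bears C7 and C8. A ring of five atoms closes through O6, N4, N1, C7 and C8, with O6-C8 and N1-C7 as the two new bonds. C8-C7 drops to a single bond, and O6-N4 drops to a single bond. C8 bears the amide nitrogen with its methyl and acetyl groups, and C7 is the methylene end of the alkene.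

The forecaster reasoned that the amide nitrogen on C8 would push electron density into the vinyl group and make C7 the nucleophilic end of the alkene. It reasoned that N1 would be the electrophilic end of partner A. The forecaster concluded that N1-C7 should form ahead of O6-C8, and that O6 should approach C8 from a greater distance. The forecaster guessed a distance for each forming bond, with O6-C8 expected to be clearly the longer of the two. The forecaster expected partner A to be a reluctant reactant whose bending toward the ring should be costly. The substituent on the alkene was expected to offset that cost only in part, and the forecaster guessed a value for the barrier on those terms. The forecaster judged that the transition state would be central, because the reaction should be moderately exothermic and the new bonds should be only partly formed.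

The calculation speaks to these items in turn, and geometry is the natural place to begin. The saddle point connecting the two sides has a single imaginary frequency of 454i cm-1, and the path has a single stage. The oxygen-carbon contact stands at an O6-C8 distance of 2.25 Å at the transition state, and the forecast of 2.50 Å for O6-C8 was 0.25 Å too long. On the nitrogen side of the ring the structure has an N1-C7 distance of 1.92 Å; the forecast of 2.02 Å for N1-C7 was 0.10 Å too long, which counts as a hit. The closed ring supplies the reference, with an O6-C8 distance of 1.45 Å at the product end of the path and an N1-C7 distance of 1.47 Å.

Where on the path does this structure stand? Bond orders give a second measure beside distance, and by bond order is meant the Wiberg bond order in the IAO basis, by charge the IAO charge, at B3LYP-D3(BJ)/def2-SVP. In those terms the saddle point has an O6-C8 bond order of 0.23 at the transition state and an N1-C7 bond order of 0.51. Within the partners the same structure has an O6-N4 bond order of 1.38, a C8-C7 bond order of 1.39 and an N1-N4 bond order of 2.03. The motion across the saddle point involves the same pair of forming bonds. O6-C8 makes up 23% of the stretching of the two forming bonds in the imaginary mode, and N1-C7 makes up 77% of the stretching of the two forming bonds in the imaginary mode. Progress along the path can then be stated bond by bond. O6-C8 has covered 26% of the way to its product bond order at the transition state, and N1-C7 has covered 51% of the way to its product bond order. The two forming bonds have made 38% of their change in bond order on average, and the structure has a synchronicity of 0.67 at the transition state. The blind forecast that the transition state would be central does not hold: the saddle point is early.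

The flow of charge between the two molecules is a further quantity at this point. Partner A has taken up 0.27 e of charge at the transition state, and partner B has given up 0.27 e of charge at the transition state.

The energetics remain, and for them unless the sentence names something else, read every energy as electronic energy at ωB97M-V/def2-TZVP on geometries from B3LYP-D3(BJ)/def2-SVP in the gas phase and every barrier as measured from the separated molecules. The step as a whole has a reaction energy that comes to -10.4 kcal/mol between the separate, relaxed molecules of the two sides, in electronic energy at ωB97M-V/def2-TZVP//B3LYP-D3(BJ)/def2-SVP in the gas phase. The cost of reshaping each molecule for the saddle point comes next. The electronic distortion energy of partner A at B3LYP-D3(BJ)/def2-SVP in the gas phase, 37.1 kcal/mol, is larger than that of partner B, 7.7 kcal/mol. The 37.1 kcal/mol of electronic energy to distort partner A, the 7.7 kcal/mol of electronic energy to distort partner B and the electronic interaction energy of -23.8 kcal/mol between them add up to the barrier of 21.0 kcal/mol in electronic energy above the separated molecules at B3LYP-D3(BJ)/def2-SVP in the gas phase.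

The last question is the height of the barrier across the methods applied to these geometries. One set of structures, the saddle point and the minima on both sides as optimised at B3LYP-D3(BJ)/def2-SVP, gives a barrier in electronic energy above the separated molecules in the gas phase of 21.0 kcal/mol at B3LYP-D3(BJ)/def2-SVP, 23.3 kcal/mol at B3LYP/6-31G(d), 18.4 kcal/mol at B3LYP-D3(BJ)/6-31G(d), 25.7 kcal/mol at ωB97X-D/def2-SVP and 27.2 kcal/mol at ωB97M-V/def2-TZVP. The blind forecast of 24.0 kcal/mol for the barrier in electronic energy above the separated molecules at ωB97M-V/def2-TZVP//B3LYP-D3(BJ)/def2-SVP in the gas phase was 3.2 kcal/mol too low.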